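Which bonds have to be made and broken in `C=[C-:1][N@@H+:4](N)[CH:6]=C>>C=[C:1]([CH:6]=C)[NH:4]N`, and how far does the barrier of this step depend on the way it is calculated?

C1-C6 has to be made and N4-C6 has to be broken. The bonds that change in this step: a carbon-carbon bond forms and a carbon-nitrogen bond breaks; the members of its class, steps that start from one molecule, drawn from a public data set and recomputed here, share this pattern. The class takes in which changing bonds share an atom and leaves out all else in a structure; in size the members go up to 10 non-hydrogen atoms.

Let us look at what is drawn. The reactant holds six non-hydrogen atoms, four carbons and two nitrogens, and it is neutral overall, with two opposite formal charges on neighbouring atoms. C1 carries the negative charge; it bears no hydrogen and stands between a doubly bonded methylene end and N4. N4 carries the positive charge and has four neighbours: C1, C6, a hydrogen and an amino group. Those four neighbours all differ, and the drawing fixes their arrangement, so N4 is a stereocentre. C6 bears one hydrogen and a doubly bonded methylene end of its own, and with these it forms a vinyl group on N4. In this step that vinyl group passes from N4 to the neighbouring C1, and at the saddle point the reacting atoms C1, N4 and C6 form a ring of three atoms. The product is a neutral four-carbon diene: C1 now bears the vinyl group and has no formal charge, while N4 has three neighbours, no charge and no stereocentre.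

Barriers from the minimum at the reactant end of the path, in electronic energy, in the gas phase, on geometries optimised at B3LYP-D3(BJ)/def2-SVP. From M06-2X/def2-TZVP to ωB97M-V/def2-TZVP this step's barrier goes from 16.8 kcal/mol to 19.2 kcal/mol: by +2.4 kcal/mol. Its class, 155 steps computed alike, has a median of -0.4 kcal/mol for that change, with eight of ten from -1.3 kcal/mol to +1.2 kcal/mol: this step lies over the upper end of that span. The class's median move is small, -0.4 kcal/mol, so it is the allowance that counts; for a next step of this class computed alike, add the class's median to its barrier at M06-2X/def2-TZVP and allow 1.6 kcal/mol either way for the barrier at ωB97M-V/def2-TZVP: the sum lay that near in eight of ten or more of the steps counted. Taken as it is, this step's barrier at M06-2X/def2-TZVP misses the one at ωB97M-V/def2-TZVP by 2.4 kcal/mol; adding the median gives 16.4 kcal/mol and leaves 2.8 kcal/mol: outside the allowance; for this one step adding the median widens the miss. This step is itself among the 155 steps counted.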